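Start with the bonds that have to be made and broken, and find them by their atom labels in the reaction as drawn: `C[c:3]1[n:7][cH:6][cH:2][n:5][n:4]1.O=[N+]([O-])/[CH:11]=[CH:9]/C(F)(F)F>>C[C@@:3]12[N:7]=[CH:6][C@@H:2]([N:5]=[N:4]1)[C@H:9](C(F)(F)F)[C@H:11]2[N+](=O)[O-]`. As drawn, from left to right, this step is a Diels-Alder reaction of an azine with an alkene.

What are the two molecules on the left? The azine is a six-membered ring of three nitrogens and three carbons, with N4 and N5 bonded to each other, N7 between C3 and C6, and a methyl group on C3; C2 and C6 each carry a hydrogen. The alkene has its double bond between C11 and C9, with a nitro group and a hydrogen on C11 and a trifluoromethyl group and a hydrogen on C9; those two groups stand trans across C11-C9.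

Which bonds are new on the right? C3-C11 forms and C2-C9 forms. Which links between atoms are gone? None: the other changes you see are changes of bond order. C11-C9 drops to a single bond. In the former azine ring, C3-N4, N5-C2, C3-N7 and C6-C2 each drop to a single bond, N4-N5 rises to a double bond and N7-C6 rises to a double bond.

And what is the product? It is one bicyclic molecule with C3 and C2 as its bridgeheads, joined by three bridges of two atoms each: N4 and N5, N7 and C6, C11 and C9. What sits at the new bonds? C3, with its methyl group, is bonded to C11, which holds the nitro group; C2, with its hydrogen, is bonded to C9, which holds the trifluoromethyl group.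

A reaction energy is the difference between the separate, relaxed molecules of the two sides; all energies are electronic energies in the gas phase; both levels are run on one set of geometries, from B3LYP-D3(BJ)/def2-SVP. This step's reaction energy reads -17.9 kcal/mol at M06-2X/def2-TZVP and -21.1 kcal/mol at ωB97M-V/def2-TZVP; that is a shift of -3.2 kcal/mol. In this class, with 586 steps counted, the shift has a median of -3.1 kcal/mol, eight of ten from -3.7 kcal/mol to -2.6 kcal/mol; among those counted, this step lies inside that span. On a further step of the class, take 3.1 kcal/mol off its reaction energy at M06-2X/def2-TZVP to estimate the one at ωB97M-V/def2-TZVP, give or take 0.6 kcal/mol, as far as that span reaches from the median; such a margin covers the move from one level to the other and says nothing of the error left at the second. For this step the rule yields -17.9 kcal/mol less 3.1 kcal/mol, that is -21.0 kcal/mol; at ωB97M-V/def2-TZVP the calculation gives -21.1 kcal/mol, 0.1 kcal/mol away, inside the margin.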